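This case begins at the reactant end of the path, with its two partners as drawn: the azide `Fc1c(F)c(F)c([N:5]=[N+:7]=[N-:3])c(F)c1F` and the alkene `C[C:2](C=O)=[CH2:9]`. In the azide the chain of three nitrogens runs N5, N7, N3, and N5 carries the pentafluorophenyl ring, whose other five ring carbons each bear a fluorine. In the alkene, C2 carries a methyl group and a carbonyl group, and its double bond goes to the methylene end C9. The drawn product is `C[C@@:2]1(C=O)[N:5](c2c(F)c(F)c(F)c(F)c2F)[N:7]=[N:3][CH2:9]1`. As drawn, from left to right, this step is a 1,3-dipolar cycloaddition of an azide to an alkene.

Comparing the two sides, two bonds form. N5-C2 joins the nitrogen that bears the fluorinated ring to the carbon that bears the methyl and carbonyl groups. N3-C9 joins the terminal nitrogen to the methylene end. The new ring holds five atoms: C2, N5, N7, N3 and C9. In the product as drawn, N5-N7 drops to a single bond, and C2-C9 drops to a single bond as well.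

The drawing leaves open the height of the path and the state of the new bonds along it; those are matters for the calculation. The path runs in one stage. From here on, unless the sentence names something else, read every energy as electronic energy at B3LYP-D3(BJ)/def2-SVP in the gas phase and every barrier as measured from the complex of the two partners. In the same way, charges are IAO charges and bond orders are Wiberg bond orders in the IAO basis.

Where does the transition state lie? The transition state comes at 43% of the stretch of the path in which the bonds change. The atoms to look at there are N5 and C2 on the one hand, N3 and C9 on the other: 43% of the way along the stretch of the path in which the bonds change, the electronic energy at B3LYP-D3(BJ)/def2-SVP in the gas phase lies 20.1 kcal/mol above the complex of the two partners; N5-C2 measures 2.23 Å (bond order 0.25), N3-C9 measures 1.99 Å (0.46). How far have the two forming bonds come at the transition state? At the transition state the two forming bonds stand, on average, at 37% of their change in bond order; under 40% counts as early and over 60% as late, so it is early; the per cent of the stretch measures something else, the place on the way. How high is the barrier on this path? The calculation gives a barrier that comes to 20.1 kcal/mol in electronic energy above the complex of the two partners at B3LYP-D3(BJ)/def2-SVP in the gas phase. Beside it stands a barrier that comes to 24.0 kcal/mol in electronic energy above the complex of the two partners at ωB97M-V/def2-TZVP//B3LYP-D3(BJ)/def2-SVP in the gas phase.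

In this transition state the reacting atoms form a ring of five atoms, and the carbonyl group on C2 is s-trans.

Then look again at N5 with C2 and at N3 with C9: 99% of the way along the stretch of the path in which the bonds change, the electronic energy at B3LYP-D3(BJ)/def2-SVP in the gas phase lies 3.8 kcal/mol below the complex of the two partners; N5-C2 measures 1.60 Å (bond order 0.84), N3-C9 measures 1.49 Å (0.98). From the point at 99% of that stretch the energy has 7.5 kcal/mol yet to fall to the minimum at the product end of the path. The calculation assigns the step a reaction energy of -11.3 kcal/mol in electronic energy between the minima at the two ends of the path at B3LYP-D3(BJ)/def2-SVP in the gas phase.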